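`COC(=O)C[N+:9]([B-:6](Cl)(Cl)[CH2:3][CH:7]=[CH2:4])=[CH2:5]`

Six atoms, C3, C7, C4, C5, N9 and B6, make up the ring in which the bonds change at the saddle point of this step. Drawn from left to right, the step is `COC(=O)C[N+:9]([B-:6](Cl)(Cl)[CH2:3][CH:7]=[CH2:4])=[CH2:5]>>COC(=O)C[N:9]([B:6](Cl)Cl)[CH2:5][CH2:4][CH:7]=[CH2:3]`. As drawn, from left to right, this step is a transfer of the allyl group from boron to the imine carbon within the adduct of an allylborane with an imine, over a ring of six, giving an aminoborane.

What does the drawing say about the atoms of the reactant? B6 carries two chlorine atoms and C3, and it is bonded to N9. C3 is joined to C7, and C7 is double-bonded to the end carbon C4. N9 carries a formal plus charge and B6 a formal minus charge. N9 is double-bonded to the methylene carbon C5, and its remaining substituent is a methylene group bearing the methyl ester.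

Which bonds must change to reach the product? The drawing asks for one new bond and one lost bond: C4-C5 forms, and C3-B6 breaks. In the same step, C4-C7 drops to a single bond, C7-C3 rises to a double bond, and N9-C5 drops to a single bond. The product chain runs from N9 through C5 and C4 to C7, with C3 as the methylene end of the double bond. B6 stays on N9 with its two chlorine atoms, and neither atom carries a formal charge.

What shape does the ring take at the saddle point? It is a boat: its six atoms lie roughly as in the boat form of cyclohexane, and not as in its chair form. The saddle point and the minima on both sides were optimised at B3LYP-D3(BJ)/def2-SVP, and each other level in this text is a single point on those geometries.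

How high is the barrier at each level, and what is the energy of the whole step? Unless the sentence names something else, read every energy as electronic energy at B3LYP-D3(BJ)/def2-SVP in the gas phase and every barrier as measured from the reactant at its lowest located minimum.

On the way to the saddle point, the step meets a barrier that comes to 12.6 kcal/mol above the reactant at its lowest located minimum, in electronic energy at B3LYP-D3(BJ)/def2-SVP in the gas phase. Next in the order of basis sets comes a barrier that comes to 14.3 kcal/mol above the reactant at its lowest located minimum, in electronic energy at B3LYP-D3(BJ)/def2-TZVP//B3LYP-D3(BJ)/def2-SVP in the gas phase. Then, taking the remaining levels one after another, the step has a barrier that comes to 15.5 kcal/mol above the reactant at its lowest located minimum, in electronic energy at M06-2X/6-311+G(d,p)//B3LYP-D3(BJ)/def2-SVP in the gas phase. Beside it stands a barrier that comes to 15.8 kcal/mol above the reactant at its lowest located minimum, in electronic energy at ωB97X-D/6-311+G(d,p)//B3LYP-D3(BJ)/def2-SVP in the gas phase.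

Now the whole step, from the reactant to the product. The calculation gives a reaction energy that comes to -24.5 kcal/mol between the reactant and the product, each at its lowest located minimum, in electronic energy at B3LYP-D3(BJ)/def2-SVP in the gas phase. Next comes a reaction energy that comes to -22.6 kcal/mol between the reactant and the product, each at its lowest located minimum, in electronic energy at B3LYP-D3(BJ)/def2-TZVP//B3LYP-D3(BJ)/def2-SVP in the gas phase. After that stands a reaction energy that comes to -23.1 kcal/mol between the reactant and the product, each at its lowest located minimum, in electronic energy at M06-2X/6-311+G(d,p)//B3LYP-D3(BJ)/def2-SVP in the gas phase. The last of the four is a reaction energy that comes to -24.4 kcal/mol between the reactant and the product, each at its lowest located minimum, in electronic energy at ωB97X-D/6-311+G(d,p)//B3LYP-D3(BJ)/def2-SVP in the gas phase.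

How far does each level stand from the geometry's own level for the barrier? The levels come in the same order as before. Set against B3LYP-D3(BJ)/def2-SVP, B3LYP-D3(BJ)/def2-TZVP//B3LYP-D3(BJ)/def2-SVP raises the barrier, counted from the reactant at its lowest located minimum, by 1.7 kcal/mol; both barriers are in electronic energy in the gas phase. Two shifts remain to be told. Set against B3LYP-D3(BJ)/def2-SVP, M06-2X/6-311+G(d,p)//B3LYP-D3(BJ)/def2-SVP raises the barrier, counted from the reactant at its lowest located minimum, by 2.9 kcal/mol; both barriers are in electronic energy in the gas phase. Finally, set against B3LYP-D3(BJ)/def2-SVP, ωB97X-D/6-311+G(d,p)//B3LYP-D3(BJ)/def2-SVP raises the barrier, counted from the reactant at its lowest located minimum, by 3.2 kcal/mol; both barriers are in electronic energy in the gas phase.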